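The bonds to make and break come straight off the drawing, read by their atom labels: `CC[C:7](=[O:9])[CH-:3][N+:1]#[C:5]c1ccccc1Cl>>CC[c:7]1[o:9][c:5](-c2ccccc2Cl)[n:1][cH:3]1`. The step drawn here, read from left to right, is a ring closure of a C-acyl nitrile ylide to an oxazole.

The reactant `CC[C:7](=[O:9])[CH-:3][N+:1]#[C:5]c1ccccc1Cl` is an open chain that runs O9, C7, C3, N1, C5. O9 is double-bonded to C7, and C7 carries an ethyl group. C3 carries one hydrogen and the formal negative charge, and it is joined to C7 and to N1. N1 carries the formal positive charge and is triple-bonded to C5. C5 carries a phenyl ring with a chlorine on the ring carbon next to the point of attachment. The new bond is C5-O9, which joins the two ends of the chain, and no link between atoms breaks outright. In the same step C7-O9 drops to a single bond and C3-C7 rises to a double bond, while the triple bond C5-N1 becomes a double bond. The product `CC[c:7]1[cH:3][n:1][c:5](-c2ccccc2Cl)[o:9]1` has a new five-membered ring that holds O9 and N1, and it carries no formal charges. In that ring C7 bears the ethyl group, C5 bears the chlorophenyl ring and C3 bears its hydrogen.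

Measured from the reactant at its lowest located minimum, the two barriers share one level, B3LYP-D3(BJ)/def2-SVP, which also gave geometries and harmonic frequencies; the gas counts as ideal, 1 atm, 298.15 K; in this class one molecule passes through the saddle point. Zero-point energy, thermal enthalpy and entropy all change on the way up; the first two changes, and minus the temperature times the third, make the electronic barrier a free energy of activation. The correction of +1.8 kcal/mol carries this step's electronic barrier, 1.3 kcal/mol, to the barrier in free energy, 3.1 kcal/mol. The class is counted over 54 steps: their median correction is +0.9 kcal/mol, and four in five of them fall between 0.0 kcal/mol and +1.6 kcal/mol; the step told here lies over that range. The class's lesson for a further step: electronic barrier plus 0.9 kcal/mol for the barrier in free energy; a margin of 0.9 kcal/mol covered at least four in five counted steps. The rule's answer for this step is 2.2 kcal/mol, the calculated barrier 3.1 kcal/mol; they part by 0.9 kcal/mol: inside the margin; the margin is the greater distance from the median to an end of the range, so a step past the end nearer the median may still fall inside it.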